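`[CH2:6]=[S+:2][O-:4].C[C:9](C)=[CH:5]C=O`

Start with the ring of five atoms in which the bonds change, C9, C6, S2, O4 and C5, and read it off this reaction: `[CH2:6]=[S+:2][O-:4].C[C:9](C)=[CH:5]C=O>>C[C:9]1(C)[CH2:6][S:2][O:4][C@@H:5]1C=O`. The step drawn here, read from left to right, is a 1,3-dipolar cycloaddition of a sulfine (a thiocarbonyl oxide) to an alkene. What do you have on the left? Two molecules. The sulfine `[CH2:6]=[S+:2][O-:4]` is a chain of three heavy atoms: the methylene carbon C6, double-bonded to S2, which bears the positive charge, and then O4, which bears the negative one. The alkene `C[C:9](C)=[CH:5]C=O` has C9-C5 as its carbon-carbon double bond. What sits at those two carbons? C9 carries two methyl groups, and C5 carries the formyl group and one hydrogen. And on the right? One uncharged molecule, `C[C:9]1(C)[CH2:6][S:2][O:4][C@@H:5]1C=O`, whose saturated ring holds sulfur and oxygen side by side. Which bonds are new? C6-C9 forms, and O4-C5 forms. Which are gone? No pair of atoms loses its bond outright: C6-S2 drops to a single bond, and C9-C5 drops to a single bond. C5 is a stereocentre in the product, drawn with one configuration. Both reaction energies are differences between the separate, relaxed molecules of the two sides, product side less reactant side; the geometries, the harmonic frequencies and the energies all come from one level, B3LYP-D3(BJ)/def2-SVP in the gas phase; throughout this class two molecules become one; 298.15 K, every species an ideal gas at 1 atm. A correction of +17.9 kcal/mol leads from this step's reaction energy of -38.2 kcal/mol in electronic energy to -20.3 kcal/mol in free energy. By itself the entropy term is +14.6 kcal/mol: of two molecules' translation and rotation only one molecule's is left in the product; the remaining +3.3 kcal/mol of the correction comes from zero-point energy and thermal enthalpy. Whatever the class, over 22,021 computed steps in which two molecules become one, the largest with 28 non-hydrogen atoms, the median of the corrections is +18.1 kcal/mol and four in five fall between +16.1 kcal/mol and +19.7 kcal/mol; for a step whose class is not counted, that gives: electronic reaction energy plus 18.1 kcal/mol, margin 2.0 kcal/mol. That count is mostly of cycloadditions, though, and a whole class of any kind can lie outside its margin, often at about 15 kcal/mol. In this class by itself 512 steps are counted: a median correction of +18.6 kcal/mol, with four in five from +17.7 kcal/mol to +19.7 kcal/mol; this step's own correction lies inside that range. The finer rule puts the reaction energy in free energy of a further step of the class at its electronic reaction energy plus 18.6 kcal/mol, margin 1.1 kcal/mol, as far as that range reaches from the median; it is the correction's spread that the margin measures: how accurate the reaction energy is at this level is another matter. The coarser rule, worked on this step, gives -20.1 kcal/mol where the calculation has -20.3 kcal/mol: 0.2 kcal/mol apart, inside the coarser rule's margin of 2.0 kcal/mol. The class's rule, worked likewise: -38.2 kcal/mol plus 18.6 kcal/mol gives -19.6 kcal/mol, 0.7 kcal/mol from the computed -20.3 kcal/mol, inside the class's margin of 1.1 kcal/mol; of the two the rule by the count of molecules lands nearer. A basis as small as def2-SVP describes oxidised sulfur poorly. On the same geometries the more reliable ωB97M-V/def2-TZVP gives this step an electronic reaction energy of -31.2 kcal/mol.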